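`O=[C:4]=[CH:3]Br.FC(F)(F)[CH:6]=[O:5]`

Four bonds are involved in this reaction. C3-C6 forms, joining the terminal carbon of the ketene to the aldehyde carbon. C4-O5 forms, joining the central carbon of the ketene to the aldehyde oxygen. C3-C4 drops to a single bond, and C6-O5 drops to a single bond. As drawn, no bond breaks outright: all four atoms stay attached to their original neighbours, and the two molecules become one.

The trifluoromethyl case shows the arrangement. The ketene `O=[C:4]=[CH:3]Br` carries bromine and one hydrogen on C3, and the aldehyde `[O:5]=[CH:6]C(F)(F)F` has C6 bonded to one hydrogen, to O5 and to the group that varies. The labelled equation for this case is `O=[C:4]=[CH:3]Br.FC(F)(F)[CH:6]=[O:5]>>O=[C:4]1[C@@H:3](Br)[C@H:6](C(F)(F)F)[O:5]1`. The product `O=[C:4]1[O:5][C@@H:6](C(F)(F)F)[C@@H:3]1Br` holds a four-membered ring of three carbons and one oxygen. In that ring C4 keeps its outer oxygen as a carbonyl group, C3 keeps its bromine, and C6 keeps the varied group.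

The ketene is the same throughout the series, and the aldehyde is what differs from member to member: `COC(=O)[CH:6]=[O:5]` carries the methoxycarbonyl group, `CC(C)(C)[CH:6]=[O:5]` the tert-butyl group, and `C[CH:6]=[O:5]` the methyl group. The varied group stands directly on C6, the atom that takes up the new bond to C3. C6 is also bonded to O5, the atom that takes up the new bond to C4. The group is therefore attached to a reacting atom in every member, whereas the bromine stands on the other partner, on C3.

As drawn, the four groups fall into two pairs. In all four the atom bound to C6 is a carbon, and what that carbon bears sets the pairs apart. The methyl group and the tert-butyl group hold carbon and hydrogen alone: the attached carbon bears three hydrogens in the methyl group and three further carbons in the tert-butyl group. The trifluoromethyl group and the methoxycarbonyl group hold other elements: the attached carbon bears three fluorines in the trifluoromethyl group, and two oxygens in the methoxycarbonyl group. The methoxycarbonyl member thus has a second carbonyl group on the carbon next to C6.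

Several questions are open from these drawings. How high is the barrier for each member? Do the two pairs stay apart in the energies? Which other quantity differs from member to member along with the barrier?

The barriers come first. Barriers are counted from the separated molecules; unless something else is named they are given in electronic energy, in the gas phase, at ωB97M-V/def2-TZVP//B3LYP-D3(BJ)/def2-SVP. Starting with the two members that hold fluorine or oxygen in the varied group, the barrier in electronic energy above the separated molecules at ωB97M-V/def2-TZVP//B3LYP-D3(BJ)/def2-SVP in the gas phase for the trifluoromethyl member, 16.8 kcal/mol, is lower than that for the methoxycarbonyl member, 18.0 kcal/mol. Turning to the tert-butyl member, the barrier in electronic energy above the separated molecules at ωB97M-V/def2-TZVP//B3LYP-D3(BJ)/def2-SVP in the gas phase for the methoxycarbonyl member, 18.0 kcal/mol, and that for the tert-butyl member, 17.3 kcal/mol, are about the same. Beside these stands an 18.3 kcal/mol barrier in electronic energy above the separated molecules at ωB97M-V/def2-TZVP//B3LYP-D3(BJ)/def2-SVP in the gas phase for the methyl member. The calculation finds a range of 1.5 kcal/mol between the lowest and the highest value of the barrier in electronic energy above the separated molecules at ωB97M-V/def2-TZVP//B3LYP-D3(BJ)/def2-SVP in the gas phase in the series. Next to it stands a range of 1.0 kcal/mol between the lowest and the highest value of the barrier in electronic energy above the separated molecules at B3LYP-D3(BJ)/def2-SVP in the gas phase in the series.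

Does the reaction energy differ between the members as well? Every member turns the same ketene and one aldehyde into a ring of the same size, and the varied group is the one difference between the four equations. In rising order of the reaction energy in electronic energy between the separate, relaxed molecules of the two sides at ωB97M-V/def2-TZVP//B3LYP-D3(BJ)/def2-SVP in the gas phase: the trifluoromethyl member, -40.9 kcal/mol; the methoxycarbonyl member, -39.0 kcal/mol; the tert-butyl member, -37.3 kcal/mol, and the methyl member, -36.6 kcal/mol, about the same.

The next quantity belongs to the transition state itself. Of the two new connections, the one between the central ketene carbon and the aldehyde oxygen is the one to measure here. How long is C4-O5 in each member at that point on the path? In rising order of the length of C4-O5 at the transition state: the methyl member, 1.67 Å, and the tert-butyl member, 1.69 Å, about the same; the methoxycarbonyl member, 1.85 Å; the trifluoromethyl member, 2.04 Å.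

A distance is one measure of a new bond, and a bond order is another, which can be read for both new bonds on a common scale. Here by bond order is meant the Wiberg bond order in the IAO basis, at B3LYP-D3(BJ)/def2-SVP. How much of its change has the carbon-carbon bond made at the transition state? In rising order of the share of its change in bond order that C3-C6 has made at the transition state: the methyl member, 28%, and the tert-butyl member, 28%, and the methoxycarbonyl member, 30%, about the same; the trifluoromethyl member, 38%. And the carbon-oxygen bond between C4 and O5? In rising order of the share of its change in bond order that C4-O5 has made at the transition state: the trifluoromethyl member, 25%; the methoxycarbonyl member, 36%; the methyl member, 49%, and the tert-butyl member, 49%, about the same.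

Both new bonds can also be read as one mean value for each member. For the pair with fluorine or oxygen in the varied group, on average the two forming bonds stand at 32% of their change in bond order at the transition state of the trifluoromethyl member, and on average the two forming bonds stand at 33% of their change in bond order at the transition state of the methoxycarbonyl member. For the pair of carbon and hydrogen alone, on average the two forming bonds stand at 38% of their change in bond order at the transition state of the tert-butyl member, and on average the two forming bonds stand at 38% of their change in bond order at the transition state of the methyl member. Where does the saddle point stand on the path from the separated molecules to the ring? The transition state is early in all four members.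

One question remains, and it concerns the two new bonds within each member. How evenly do they change? In rising order of the synchronicity at the transition state: the methyl member, 0.73, and the tert-butyl member, 0.73, about the same; the trifluoromethyl member, 0.79; the methoxycarbonyl member, 0.91.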